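`C[N:3]=[CH2:6].[H]/N=[C:7](/C)[NH2:5]`

Student: When the imine and the amidine swap bonds in one step, which bond moves when, and how high is the hill?

Tutor: Look at the ring in which everything happens. The reacting atoms N3, C6, N5 and C7 form a ring of four atoms at the transition state. N3 and C6 come from the imine `C[N:3]=[CH2:6]`, where they are joined by a double bond; N3 carries a methyl group and C6 is a methylene end. C7 and N5 come from the amidine `[H]/N=[C:7](/C)[NH2:5]`, where C7 holds a methyl group, an imino nitrogen and the amino nitrogen N5. The product is `[H]/N=[C:7](/C)[N:3](C)[CH2:6][NH2:5]`.

Read the bond changes off these drawings. C6-N5 forms, which puts the amino group on the methylene carbon. N3-C7 forms, which ties the imine nitrogen to the amidine carbon. C7-N5 breaks, which releases the amino group from its old carbon. C6-N3 drops to a single bond. The amino group is handed from C7 to C6 while N3 takes its place on C7.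

That leaves several questions open. Where on the path does the transition state lie? Does the amino group attach to C6 while it still holds on to C7, or does it let go at once? And how high is the barrier?

Two conventions are needed to follow the path. On the bonds, bond orders are Wiberg bond orders in the IAO basis. On the energies, energies are given in electronic energy at B3LYP-D3(BJ)/def2-SVP in the gas phase, unless something else is named, and a barrier is counted from the complex of the two partners.

Now walk from the reactant end. At the opening point, look at how close N5 stands to C6 and at what remains of its link to C7: 26% into the stretch of the path in which the bonds change, the electronic energy at B3LYP-D3(BJ)/def2-SVP in the gas phase stands at 42.4 kcal/mol above the complex of the two partners; C6-N5 is 1.92 Å long (bond order 0.30), N3-C7 is 2.27 Å long (0.09), C7-N5 is 1.49 Å long (0.94).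

The next thing to look at is the top of the hill. In the calculation, the transition state lies at 46% of the stretch of the path in which the bonds change. Just beyond it, check the same three bonds again, with an eye on the N3-C7 contact across the ring: 51% into the stretch of the path in which the bonds change, the electronic energy at B3LYP-D3(BJ)/def2-SVP in the gas phase stands at 54.1 kcal/mol above the complex of the two partners; C6-N5 is 1.57 Å long (bond order 0.83), N3-C7 is 1.98 Å long (0.43), C7-N5 is 1.63 Å long (0.71).

Compare those two sets of lengths and bond orders for yourself, bond by bond.

Then comes the question of sequence for the two bonds at N5, the one to its new carbon and the one to its old carbon. The computed path settles it: along the path C7-N5 lags behind C6-N5. For the remaining pair around C7, along the path C7-N5 and N3-C7 change together.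

Finally the height of the hill. The path itself shows a barrier in electronic energy above the complex of the two partners at B3LYP-D3(BJ)/def2-SVP in the gas phase that comes to 54.5 kcal/mol. A second energy evaluation on the same geometries yields a barrier in electronic energy above the complex of the two partners at ωB97M-V/def2-TZVP//B3LYP-D3(BJ)/def2-SVP in the gas phase that comes to 55.0 kcal/mol.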